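Here is the step we have on the board, `C[C:3](=[O:7])[N:2](c1ccc(C#N)cc1)[SiH3:1]>>C/[C:3]([O:7][SiH3:1])=[N:2]\c1ccc(C#N)cc1`: how much does the barrier of this silicon shift respond when the group on N2 is the one thing we change?

Let us read the drawing slowly before anything else. Silicon starts on N2 and ends on O7, and the whole event takes place within one molecule. C3 carries the methyl group and stays bonded to both N2 and O7. As drawn, Si1-O7 forms and Si1-N2 breaks. N2-C3 rises to a double bond, and C3-O7 drops to a single bond. All four members of our series share these changes.

Now we write the four starting molecules in a column: `C[C:3](=[O:7])[N:2]([SiH3:1])c1ccc(C#N)cc1`, `C[C:3](=[O:7])[N:2]([SiH3:1])c1cccnc1`, `C[C:3](=[O:7])[N:2]([SiH3:1])c1cccc(F)c1` and `C[C:3](=[O:7])[N:2]([SiH3:1])C1OCCO1`. The methyl group, C3 and O7 are common to all of them. What differs is the group bonded directly to N2, the atom that gives up silicon.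

By the drawing, we can sort these groups into two sets. Three members carry a six-membered ring with alternating double bonds. In those three, a ring carbon is bonded to N2, and the variation lies out on the ring. In the 4-cyanophenyl member, a cyano group stands on the ring carbon opposite the point of attachment. In the 3-fluorophenyl member, a fluorine stands on a ring carbon with one ring atom between it and the point of attachment. The 3-pyridyl member has a nitrogen at that ring position, as part of the ring itself.

The second set has one member. The 1,3-dioxolan-2-yl member has a five-membered ring of three carbons and two oxygens, with single bonds all round. Its ring carbon between the two ring oxygens is the one bonded to N2.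

That gives us three questions for the board. How high is the barrier in each member? Does the energy of the step itself change from member to member? And what does the transition state look like in each?

Energies come in at this point, and we fix our terms once: the level is ωB97M-V/def2-TZVP//B3LYP-D3(BJ)/def2-SVP in the gas phase and the energies are given in electronic energy, unless something else is named; a barrier is counted from the reactant at its lowest located minimum. Now the climb for each member. In rising order of the barrier in electronic energy above the reactant at its lowest located minimum at ωB97M-V/def2-TZVP//B3LYP-D3(BJ)/def2-SVP in the gas phase: the 4-cyanophenyl member, 10.2 kcal/mol, and the 3-fluorophenyl member, 10.6 kcal/mol, and the 3-pyridyl member, 10.6 kcal/mol, about the same; the 1,3-dioxolan-2-yl member, 12.1 kcal/mol. Across those four we get a range of 1.9 kcal/mol between the lowest and the highest value of the barrier in electronic energy above the reactant at its lowest located minimum at ωB97M-V/def2-TZVP//B3LYP-D3(BJ)/def2-SVP in the gas phase in the series.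

Next we compare the two ends of the step, one member at a time. For the 4-cyanophenyl member, whose product is `C/C(=N\c1ccc(C#N)cc1)O[SiH3]`, the calculation arrives at a reaction energy of -0.2 kcal/mol in electronic energy between the separate, relaxed molecules of the two sides at ωB97M-V/def2-TZVP//B3LYP-D3(BJ)/def2-SVP in the gas phase for the 4-cyanophenyl member. With the ring nitrogen in place, we write down a reaction energy of 0.9 kcal/mol in electronic energy between the separate, relaxed molecules of the two sides at ωB97M-V/def2-TZVP//B3LYP-D3(BJ)/def2-SVP in the gas phase for the 3-pyridyl member. The ring bearing fluorine brings us to a reaction energy of 0.8 kcal/mol in electronic energy between the separate, relaxed molecules of the two sides at ωB97M-V/def2-TZVP//B3LYP-D3(BJ)/def2-SVP in the gas phase for the 3-fluorophenyl member. Our second set contributes a reaction energy of 3.0 kcal/mol in electronic energy between the separate, relaxed molecules of the two sides at ωB97M-V/def2-TZVP//B3LYP-D3(BJ)/def2-SVP in the gas phase for the 1,3-dioxolan-2-yl member.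

Now we go to the saddle point itself. What distances does silicon keep to its two neighbours there? The optimised structures have Si1-O7 at 1.94 Å and Si1-N2 at 2.04 Å at the transition state of the 4-cyanophenyl member, alongside Si1-O7 at 1.94 Å and Si1-N2 at 2.04 Å at the transition state of the 3-pyridyl member. Beside these we place Si1-O7 at 1.94 Å and Si1-N2 at 2.04 Å at the transition state of the 3-fluorophenyl member, and then Si1-O7 at 1.94 Å and Si1-N2 at 2.03 Å at the transition state of the 1,3-dioxolan-2-yl member.

Distances give us geometry, and for the electrons we need one more convention: bond orders are Wiberg bond orders in the IAO basis, at B3LYP-D3(BJ)/def2-SVP. Where does the saddle point stand along the path? The transition state is central in all four members. We can put a figure on that for each ring. On average the two forming and breaking bonds stand at 52% of their change in bond order at the transition state of the 4-cyanophenyl member, and on average the two forming and breaking bonds stand at 52% of their change in bond order at the transition state of the 3-pyridyl member. On average the two forming and breaking bonds stand at 52% of their change in bond order at the transition state of the 3-fluorophenyl member, and on average the two forming and breaking bonds stand at 52% of their change in bond order at the transition state of the 1,3-dioxolan-2-yl member.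

One last line goes on the board: how evenly do the two bonds change in each member? For the two rings with a nitrogen in the group, in the cyano group or in the ring, we note a synchronicity of 0.88 at the transition state of the 4-cyanophenyl member and a synchronicity of 0.88 at the transition state of the 3-pyridyl member. The remaining two members carry a synchronicity of 0.88 at the transition state of the 3-fluorophenyl member and a synchronicity of 0.87 at the transition state of the 1,3-dioxolan-2-yl member.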